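`CC[CH:3]=[N+:8]=[N-:5].C/[CH:9]=[CH:1]\C=O`

An ethyl group and one hydrogen sit on C3, the carbon end of the diazo compound `CC[CH:3]=[N+:8]=[N-:5]`. Its chain of three atoms runs from C3 through N8 to N5, with a formal positive charge on the central N8 and a formal negative charge on the terminal N5. The partner `C/[CH:9]=[CH:1]\C=O` is an unsaturated aldehyde with a double bond between C9 and C1. A methyl group and one hydrogen sit on C9, the formyl group and one hydrogen on C1, and the methyl and formyl groups stand on the same side of that double bond. The two molecules join across both ends of the diazo chain: C3-C9 forms at the carbon end, and N5-C1 forms at the nitrogen end. In the same step, C3-N8 drops to a single bond, C9-C1 drops to a single bond, and the formal charges on N8 and N5 are gone. The two new bonds close the neutral product `CC[C@@H:3]1[N:8]=[N:5][C@H:1](C=O)[C@@H:9]1C`, a ring of five atoms that contains a nitrogen-nitrogen double bond, in which C3, C9 and C1 are saturated ring carbons.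

The numbers of 39 reactions of our own computing, each, as drawn, a 1,3-dipolar cycloaddition of a diazo compound to an alkene, stand together on a card (a summary in numbers, counted over reactions of one class) of this reaction's class; all of them pair a diazo compound with an (E)-1,2-disubstituted alkene, a (Z)-1,2-disubstituted or trisubstituted alkene, a cyclopropene, or a doubly activated cyclic alkene; each holds 9 to 12 non-hydrogen atoms in all. All energies here are electronic, at ωB97M-V/def2-TZVP//B3LYP-D3(BJ)/def2-SVP in the gas phase, and a barrier is measured from the separated molecules. The barriers on the card centre on a median of 10.6 kcal/mol and, for eight of ten, stay between 6.7 kcal/mol and 15.2 kcal/mol. Estimating each member by the median of all the others gives a mean absolute error of 2.9 kcal/mol, and 38% of the members come out within two kcal/mol. The other members' median gives this reaction 10.9 kcal/mol. This reaction's calculated barrier is 8.8 kcal/mol. This reaction's barrier falls inside the span of eight of ten of the card's barriers. The estimate came out 2.1 kcal/mol too high, a miss smaller than the card's mean error of 2.9 kcal/mol. At the saddle point, in eight of ten of the card's reactions C3-C9 measures between 2.13 Å and 2.32 Å; the card's estimate is 2.23 Å, the calculated length 2.16 Å; in eight of ten of the card's reactions N5-C1 measures between 2.16 Å and 2.43 Å; the card's estimate is 2.30 Å, the calculated length 2.49 Å.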